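`CC(=O)[C:7](COC/[CH:9]=[CH:3]/[CH:6]=[CH2:8])=[CH2:5]`

The acetyl group sits on C7, the alkene carbon that also holds the methylene end C5. C7 carries a second branch as well: a methylene, an ether oxygen and another methylene lead over to C9. C9 starts a chain of two double bonds that runs through C3 and C6 to the methylene end C8. No group other than hydrogen sits on C3 or C6. Drawn out, the step is `CC(=O)[C:7](COC/[CH:9]=[CH:3]/[CH:6]=[CH2:8])=[CH2:5]>>CC(=O)[C@:7]12COC[C@@H:9]1[CH:3]=[CH:6][CH2:8][CH2:5]2`. The step drawn here, read from left to right, is an intramolecular Diels-Alder reaction.

Two bonds form, C8-C5 and C9-C7. C6-C3 rises to a double bond, while C8-C6, C3-C9 and C5-C7 each drop to a single bond. The product carries a six-membered carbon ring fused to a five-membered ring that holds the oxygen, and the acetyl group stays on a carbon with four carbon neighbours. The path followed here is the trans one, with the acetyl carbonyl group s-cis to the reacting C5-C7 double bond at the transition state.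

From these structures a forecaster would weigh help against cost. The forecaster reasoned that the acetyl group and the tether would ease the barrier. It expected the short tether, the trans fusion and the new quaternary centre at C7 to cost something. The forecaster argued that C8-C5 would change before C9-C7 because C5 would be the electrophilic end and C7 would become quaternary. It expected the tether to keep the second bond close, so the path should run in one stage. The forecaster judged that the transition state would lie centrally on the path.

Now for the calculation. The level is B3LYP-D3(BJ)/def2-SVP in the gas phase, the energies are given in electronic energy and a barrier is counted from the minimum at the reactant end of the path, unless something else is named. The bond orders are of Wiberg's kind, in the IAO basis and the charges are IAO charges.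

Where does the transition state lie? The transition state comes at 45% of the stretch of the path in which the bonds change. The climb to it comes out as a barrier that comes to 20.6 kcal/mol above the minimum at the reactant end of the path, in electronic energy at ωB97M-V/def2-TZVP//B3LYP-D3(BJ)/def2-SVP in the gas phase. On the path itself, the calculation puts a barrier that comes to 16.1 kcal/mol above the minimum at the reactant end of the path, in electronic energy at B3LYP-D3(BJ)/def2-SVP in the gas phase. The blind forecast of 24.0 kcal/mol for the barrier in electronic energy above the minimum at the reactant end of the path at B3LYP-D3(BJ)/def2-SVP in the gas phase proved 7.9 kcal/mol too high. As for the position of the transition state, the blind forecast that the transition state would be central does not hold: at the transition state the two forming bonds stand, on average, at 32% of their change in bond order; under 40% counts as early and over 60% as late, so it is early; the per cent of the stretch measures something else, the place on the way.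

Now to C8-C5 and C9-C7 themselves. The point at 50% of the stretch of the path in which the bonds change has an electronic energy at B3LYP-D3(BJ)/def2-SVP in the gas phase of 15.6 kcal/mol above the minimum at the reactant end of the path, with 2.11 Å for C8-C5 (bond order 0.51), 2.28 Å for C9-C7 (0.31). And do the two bonds change together or one after the other? C8-C5 reaches half of its change at 50% of the stretch of the path in which the bonds change, and C9-C7 reaches half of its change at 63% of that stretch. Concerning the sequence, the blind forecast that C8-C5 would change before C9-C7 along the path has the numbers leaning in its favour: they put C8-C5 ahead, though not by enough on every measure for a firm call. The forecast that the path would run in one stage holds: the path has a single stage.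

Then come the same two bonds once more, C8-C5 and C9-C7. The point at 96% of the stretch of the path in which the bonds change has an electronic energy at B3LYP-D3(BJ)/def2-SVP in the gas phase of 19.5 kcal/mol below the minimum at the reactant end of the path, with 1.59 Å for C8-C5 (bond order 0.97), 1.72 Å for C9-C7 (0.84). At 96% of that stretch the path is not yet at its end: the energy there lies 10.9 kcal/mol above the minimum at the product end of the path. The calculation gives a reaction energy that comes to -30.4 kcal/mol between the minima at the two ends of the path, in electronic energy at B3LYP-D3(BJ)/def2-SVP in the gas phase.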